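The reaction is `CO[CH:2](C)[NH:3][CH:8](C)[CH3:7]>>CO[C-:2](C)/[NH+:3]=[CH:8]/C.[CH4:7]`. C7-H2 forms. C2-H2 breaks, and C8-C7 breaks. By its class are meant the steps of two public data sets, computed anew, that share its pattern of bonds formed, broken and changed in order between the same elements. The reactant `CO[CH:2](C)[NH:3][CH:8](C)[CH3:7]` is an open-chain secondary amine, and its nitrogen, N3, carries one hydrogen and two carbon substituents, C2 and C8. C2 is a saturated carbon with four different substituents: a methoxy group bound through its oxygen, a methyl group, the hydrogen H2 and N3. C8 is the methine carbon of an isopropyl group: it bears N3, one hydrogen and two methyl groups, of which C7 is the labelled one. The two bonds that break start from different carbons, one on each carbon bound to N3: H2 is a substituent of C2, and C7 is a substituent of C8. The new bond C7-H2 links these two ends of the chain C2, N3, C8. At the saddle point the reacting atoms C2, N3, C8, C7 and H2 form a ring of five atoms. In the same step, C8-N3 rises to a double bond. C2-N3 is drawn as a single bond on both sides of the arrow. The reactant carries no formal charge. The products are methane, `[CH4:7]`, whose carbon C7 now bears the former H2, and the open-chain species `C/[CH:8]=[NH+:3]/[C-:2](C)OC`, in which N3 bears a formal positive charge and keeps its hydrogen, C8 bears one hydrogen and one methyl group, and C2 bears a formal negative charge beside its methoxy and methyl groups.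

Geometries from B3LYP-D3(BJ)/def2-SVP; on them electronic energies in the gas phase, barriers from the minimum at the reactant end of the path. This step's barrier is 79.7 kcal/mol at B3LYP/def2-SVP and 79.5 kcal/mol at B3LYP-D3(BJ)/def2-SVP: it moves by -0.2 kcal/mol. Among the 48 steps of its class computed alike the median move is -0.2 kcal/mol; between -0.7 kcal/mol and +0.2 kcal/mol lie eight of ten: this step lies inside that span. The class's median move, -0.2 kcal/mol, is small: what counts on a next step of this class computed alike is the allowance: the barrier at B3LYP/def2-SVP with the median added came within 0.5 kcal/mol of the barrier at B3LYP-D3(BJ)/def2-SVP in eight of ten or more of these steps. For this step too the sum came within the allowance: 79.5 kcal/mol, 0.0 kcal/mol from its barrier at B3LYP-D3(BJ)/def2-SVP; taken as it is, the barrier at B3LYP/def2-SVP misses that at B3LYP-D3(BJ)/def2-SVP by 0.2 kcal/mol; this step is itself among the 48 steps counted.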